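What does the step `C/[C:1](N)=[C:7](/C)N[CH:2]=O>>C[CH:1](N)[C:7]1(C)N[C:2]1=O` do to its bonds, and what barrier stands in its way? The bonds change in a ring of four atoms at the saddle point: C1, C7, C2 and H2. The bonds that change in this step: a carbon-carbon bond forms, a carbon-hydrogen bond forms, a carbon-hydrogen bond breaks and a carbon-carbon double bond becomes a single bond; the members of its class, steps that start from one molecule, drawn from a public data set and recomputed here, share this pattern. The sorting looks at the changing bonds and at which of them share an atom, at nothing beyond in the molecule; the members hold up to 9 non-hydrogen atoms.

The reactant is a neutral open-chain alkene with four substituents on its carbon-carbon double bond, and no atom in it bears a formal charge. C1 carries a methyl group and a free amino group. C7 carries a methyl group and the nitrogen of a formamide group. That nitrogen bears one hydrogen of its own and is bonded to C2, the formyl carbon, which holds the carbonyl oxygen and H2. The connection from C2 to C7 runs through this nitrogen alone. C2-H2 breaks, and H2 lands on the alkene carbon C1, where C1-H2 forms. C2 bonds to the other alkene carbon as C7-C2 forms, and C7-C1 drops to a single bond. New in the product is a three-membered ring of C7, C2 and the nitrogen, with C2 as its carbonyl carbon and C7 as its carbon with the methyl group. C1 is now a saturated carbon outside this ring, bearing the former H2, the amino group, its methyl group and the bond to C7.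

One level throughout, B3LYP-D3(BJ)/def2-SVP, geometries and harmonic frequencies included; 298.15 K, an ideal gas at 1 atm; in this class one molecule passes through the saddle point; each barrier is taken from the minimum at the reactant end of the path. Three terms lead from the electronic barrier to the free energy of activation: zero-point energy, thermal enthalpy, and minus the temperature times the entropy, each as a change. A correction of -2.7 kcal/mol leads from this step's barrier of 88.5 kcal/mol in electronic energy to 85.8 kcal/mol in free energy. The class is counted over 53 steps: their median correction is -3.0 kcal/mol, and four in five of them fall between -4.1 kcal/mol and -1.1 kcal/mol; the step told here lies inside that range. On a further step of the class take 3.0 kcal/mol off the electronic barrier and keep a margin of 1.9 kcal/mol: that held in at least four of five counted steps. Here: 88.5 kcal/mol less 3.0 kcal/mol leaves 85.5 kcal/mol, against 85.8 kcal/mol computed: 0.3 kcal/mol apart, inside the margin.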